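Reading the drawings as a bench chemist would: both reactions use the same partner, `N#C/[CH:5]=[CH:2]/C#N`, with a cyano group on C5 and another on C2. The one thing changed is the diene, `[CH2:3]=[CH:8]/[CH:4]=[CH:1]/COC` against `[CH2:3]=[CH:8]/[CH:4]=[CH:1]/C`. The change sits on C1, an end of the diene and an atom that gains a bond, C1-C2. The other end, C3, gains C3-C5. C1 carries a methoxymethyl group in one member and a methyl group in the other, so the ether oxygen stands one carbon out from C1.

The forecaster reasoned that the two groups would act on the diene in nearly the same way. It reasoned that the ether oxygen would pull a little through the bonds and cost the methoxymethyl diene a small penalty. The forecaster pictured that oxygen close to the cyano group on C2 at the transition state and expected a small attractive bonus there. The forecaster concluded that the bonus would outweigh the penalty and that the methoxymethyl member would have the lower barrier by a small margin.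

Energies are given in electronic energy at ωB97M-V/def2-TZVP//B3LYP-D3(BJ)/def2-SVP in the gas phase, unless something else is named, and a barrier is counted from the separated molecules. The blind forecast that the methoxymethyl member would have the lower barrier holds: the barrier in electronic energy above the separated molecules at ωB97M-V/def2-TZVP//B3LYP-D3(BJ)/def2-SVP in the gas phase for the methyl member, 14.8 kcal/mol, is higher than that for the methoxymethyl member, 12.8 kcal/mol. The barrier in electronic energy above the separated molecules at ωB97M-V/def2-TZVP//B3LYP-D3(BJ)/def2-SVP in the gas phase of the methoxymethyl member lies 2.0 kcal/mol below that of the methyl member. As for the size of that gap, the blind forecast of 1.2 kcal/mol for the gap by which the methoxymethyl member would lie below the other, both barriers taken in electronic energy above the separated molecules at ωB97M-V/def2-TZVP//B3LYP-D3(BJ)/def2-SVP in the gas phase, came out 0.8 kcal/mol too small, which counts as a hit.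

Now the two new bonds. C1-C2 is the bond at the changed carbon, and C3-C5 is the new bond at the other end of the diene. Looking at the methoxymethyl member, C3-C5 at the transition state of the methoxymethyl member, 2.26 Å, and C1-C2, 2.25 Å, are about the same. Turning to the methyl member, C3-C5 at the transition state of the methyl member, 2.24 Å, is shorter than C1-C2, 2.28 Å.

Bond orders are Wiberg bond orders in the IAO basis, at B3LYP-D3(BJ)/def2-SVP. Setting the two members side by side, the two members are about the same in the C3-C5 distance, the share of its change in bond order that C3-C5 has made and the share of its change in bond order that C1-C2 has made, all at the transition state. Within each member, at the transition state of the methoxymethyl member, C3-C5 and C1-C2 are about equally far along, and at the transition state of the methyl member, C3-C5 and C1-C2 are about equally far along. On the position along the path, the transition state is early in both members.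

Both products carry a six-membered ring closed by C1-C2 and C3-C5, and C8-C4 rises to a double bond, while C3-C8, C4-C1 and C5-C2 each drop to a single bond. For where the step ends, the reaction energy in electronic energy between the separate, relaxed molecules of the two sides at ωB97M-V/def2-TZVP//B3LYP-D3(BJ)/def2-SVP in the gas phase for the methyl member, -48.3 kcal/mol, is higher than that for the methoxymethyl member, -50.8 kcal/mol.

One last look at the barriers: the barrier in electronic energy above the separated molecules at B3LYP-D3(BJ)/def2-SVP in the gas phase for the methoxymethyl member, 7.0 kcal/mol, is lower than that for the methyl member, 9.5 kcal/mol.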